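`O=C[C@@]1(Cl)C[C@@H:7]2[CH:3]=[CH:1][C@H:4]1[C:2](=O)[O:5]2>>O=[C:2]=[O:5].O=C[C@@]1(Cl)C[CH:7]=[CH:3][CH:1]=[CH:4]1`

`O=C[C@]1(c2ccccc2)C[C@H:7]2[CH:3]=[CH:1][C@@H:4]1[C:2](=O)[O:5]2>>O=[C:2]=[O:5].O=C[C@]1(c2ccccc2)C[CH:7]=[CH:3][CH:1]=[CH:4]1`

The two reactions drawn here belong to one class: read from left to right, each is a retro-Diels-Alder loss of carbon dioxide from the bicyclic adduct of a 2-pyrone and an alkene.

What stays the same in the chloro member and the phenyl member is the bicyclic frame and the set of bonds that change within it. Each reactant has two bridgehead carbons, C4 and C7, joined by three bridges of two atoms each. One bridge is the alkene unit of C1 and C3, and a second is the ester unit of carbonyl carbon C2 and ring oxygen O5. The third is a saturated unit of two carbons. Every ring of the frame is six-membered.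

In both reactions, C4-C2 and C7-O5 break, and no new bond joins atoms that were previously unbonded. C1-C3 drops to a single bond, while C4-C1, C3-C7 and O5-C2 each rise to a double bond.

In the saturated bridge, a methylene carbon is bonded to C7 and a fully substituted carbon is bonded to C4. That substituted carbon carries a formyl group in both members, along with the one group that is changed: a chlorine atom in the chloro member and a phenyl ring in the phenyl member. The changed group therefore stands on an unlabelled carbon next to C4, an atom that loses a bond, and that carbon neither gains nor loses a bond itself.

The products are carbon dioxide, built from C2, O5 and the carbonyl oxygen, and a cyclohexadiene. The diene ring holds the methylene carbon and the carbon with the formyl group and the changed group.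

No structure is optimised anew for either level: the geometries are those of B3LYP-D3(BJ)/def2-SVP; either member's barrier starts from the reactant at its lowest located minimum; which barrier is the lower is said only for gaps over 1.0 kcal/mol; electronic energy and the gas phase apply to every barrier here.

The chloro member's barrier stands at 30.4 kcal/mol and the phenyl member's at 31.4 kcal/mol at B3LYP-D3(BJ)/def2-SVP: 1.0 kcal/mol apart, and so too close to call.

The barriers at B3LYP-D3(BJ)/def2-TZVP are 27.9 kcal/mol for the chloro member and 29.0 kcal/mol for the phenyl member, a gap of 1.1 kcal/mol with the chloro member as the lower.

With the change of level the chloro member's barrier moves by -2.5 kcal/mol and the phenyl member's by -2.4 kcal/mol; the gap between the two, counted as the phenyl member's barrier less the chloro member's, changes from +1.0 kcal/mol to +1.1 kcal/mol, by 0.1 kcal/mol.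

With 115 pairs of 117 reactions of this class counted, the median size of a barrier's move is 2.6 kcal/mol, that of a gap's move 0.2 kcal/mol; 0.3 kcal/mol or less is the move of eight gaps in ten; of the 26 pairs with a called gap at B3LYP-D3(BJ)/def2-SVP the order is the same at B3LYP-D3(BJ)/def2-TZVP for 23, the other way round for none and too close to call for 3; this pair is one of those counted.

If a further pair of this class is in question, carry the gap over from B3LYP-D3(BJ)/def2-SVP to B3LYP-D3(BJ)/def2-TZVP unchanged and allow 0.3 kcal/mol, which covers eight cases of ten; against a gap's 0.2 kcal/mol, a barrier's own median move is 2.6 kcal/mol: twice as much or more; none of these numbers says how accurate either level is.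

The gap of this pair moves by 0.1 kcal/mol, which lies within the 0.3 kcal/mol that covers eight cases of ten; too close to call at B3LYP-D3(BJ)/def2-SVP, the pair's order is called at B3LYP-D3(BJ)/def2-TZVP: the chloro member has the lower barrier.

How often such an estimate holds was counted on some computed cases of the class; for further cases it may hold less often.

The barriers are better taken from ωB97M-V/def2-TZVP, which on the same geometries gives 37.3 kcal/mol for the chloro member and 38.1 kcal/mol for the phenyl member.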